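Notes on one nitrile sulfide and alkyne step, drawn as `CCC[C:9]#[N+:6][S-:3].CC(C)(C)[C:7]#[CH:5]>>CCC[c:9]1[n:6][s:3][c:7](C(C)(C)C)[cH:5]1`. Start with the left-hand molecule. C9 carries a propyl chain and no hydrogen, and it is triply bonded to N6. N6 bears a formal plus charge and also carries S3, which bears a formal minus charge and has no other substituent. That gives a chain of three atoms, C9, N6 and S3, with carbon at one end and sulfur at the other.

Now the right-hand molecule. It is a terminal alkyne: C5 carries the hydrogen, and C7, its neighbour across the triple bond, carries a tert-butyl group. The two alkyne carbons are therefore different, and the question is which end of the chain goes to which of them.

The product answers that as drawn. It is an isothiazole, a five-membered ring with one sulfur, one nitrogen and three carbons. Going round it, the atoms run C9, N6, S3, C7, C5 and back to C9. Two bonds form in the same step. C9-C5 forms, joining the carbon with the propyl chain to the carbon with the hydrogen. S3-C7 forms, placing sulfur on the carbon with the tert-butyl group. On the ring, the tert-butyl group therefore stands next to sulfur, the propyl chain stands next to nitrogen, and C5 with its hydrogen lies between the two substituted carbons. The nitrogen-sulfur link is present on both sides as drawn, and the formal charges on N6 and S3 are gone in the product. Every atom of both molecules stays in the product, and no hydrogen changes place.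

How high is the barrier to making C9-C5 and S3-C7?

No structure was relaxed in a solvent: each number there rests on single points at the gas-phase geometries and is set against the gas phase; energies are electronic, at B3LYP-D3(BJ)/def2-SVP, the barrier counted from the complex of the two partners; 0.5 kcal/mol or less counts as about the same. The calculation gives this step a barrier of 13.7 kcal/mol in the gas phase. For acetonitrile, the conductor-like model raises the barrier by 1.6 kcal/mol; SMD raises it by 1.8 kcal/mol. For toluene, the conductor-like model raises the barrier by 0.8 kcal/mol; SMD raises it by 1.0 kcal/mol. Of the two solvents in the conductor-like model, acetonitrile gives the higher barrier, by 0.8 kcal/mol. Charges are IAO charges. The labelled atoms are C9, N6 and S3 of the nitrile sulfide and C5 and C7 of the alkyne, and at them C9-C5 and S3-C7 form while C9-N6 and C5-C7 are triple bonds on the left and ring bonds on the right. At the transition state the labelled atoms bear about as much charge, signs aside, as at the reactant end of the path. Take 100 steps computed alike whose labelled atoms bear about as much charge, signs aside, at the transition state: acetonitrile in the conductor-like model lowers the barrier in 46 of them, leaves it about the same in 36 and raises it in 18; this step is among the 18 with the higher barrier; in SMD acetonitrile raises this step's barrier.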